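In `CC(=O)c1ccc([C:9]#[C:4][CH2:3][O:8][S:7]C)cc1>>CC(=O)c1ccc([C:9]([S@@:7](C)=[O:8])=[C:4]=[CH2:3])cc1`, the left side shows C9 carrying an aromatic ring with an acetyl group para to the alkyne. C9 is joined to C4 by a triple bond, C4 to the methylene carbon C3, C3 to O8, and O8 to S7, which bears a methyl group. On the right, S7 is bonded to C9 and still carries its methyl group, O8 is bonded to S7 alone, and C3 is the terminal methylene of an allene.

As drawn, from left to right, this step is a [2,3]-sigmatropic rearrangement of a propargylic sulfenate to an allenyl sulfoxide.

The drawing fixes the bonds involved: C9-S7 forms and C3-O8 breaks. C4-C3 rises to a double bond, O8-S7 rises to a double bond, and the triple bond C9-C4 becomes a double bond. The reacting atoms C9, C4, C3, O8 and S7 form a ring of five atoms at the transition state.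

From the structures one would expect a single cyclic transition state and no intermediate, so that the bonds would change in one stage. The forecaster reasoned that C3-O8 was the weaker of the two bonds and would stretch ahead of C9-S7. The forecaster judged the transition state to be central because the new carbon-sulfur bond should already be developed by then. The forecaster held that the acetyl-bearing ring on C9 should make that carbon a slightly better acceptor for the incoming sulfur, and reasoned that this would lower the barrier, but the premise is mistaken: such a ring makes the far carbon, C4, the electrophilic end of the alkyne.

Now the path itself. Barriers are counted from the minimum at the reactant end of the path; unless something else is named they are given in electronic energy, in the gas phase, at B3LYP-D3(BJ)/def2-SVP. The bond orders are of Wiberg's kind, in the IAO basis.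

Watch S7 and C9 on one side, C3 and O8 on the other: 1% into the stretch of the path in which the bonds change, the electronic energy at B3LYP-D3(BJ)/def2-SVP in the gas phase stands at 8.9 kcal/mol above the minimum at the reactant end of the path; C9-S7 is 2.90 Å long (bond order 0.04), C3-O8 is 1.47 Å long (0.89).

How high is the barrier? The calculation puts the step at a barrier of 21.2 kcal/mol in electronic energy above the minimum at the reactant end of the path at B3LYP-D3(BJ)/def2-SVP in the gas phase. Beside it stands a barrier of 21.6 kcal/mol in electronic energy above the minimum at the reactant end of the path at ωB97M-V/def2-TZVP//B3LYP-D3(BJ)/def2-SVP in the gas phase. The blind forecast of 22.0 kcal/mol for the barrier in electronic energy above the minimum at the reactant end of the path at B3LYP-D3(BJ)/def2-SVP in the gas phase lies 0.8 kcal/mol over the calculated value and counts as a hit.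

Where does the transition state lie? The transition state lies at 49% of the stretch of the path in which the bonds change. As to its place, the blind forecast that the transition state would be central holds: judged by how far the bond changes have come, the transition state is central.

Do C9-S7 and C3-O8 change together or one after the other? The forecast that C3-O8 would change before C9-S7 along the path does not hold: along the path C9-S7 and C3-O8 change together. C9-S7 reaches half of its change at 47% of the stretch of the path in which the bonds change, and C3-O8 reaches half of its change at 50% of that stretch.

For the shape of the whole passage, the blind forecast that the path would run in one stage holds: along the path the bonds change in one stage.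

Now S7 and C9 again, with C3 and O8: 50% into the stretch of the path in which the bonds change, the electronic energy at B3LYP-D3(BJ)/def2-SVP in the gas phase stands at 21.3 kcal/mol above the minimum at the reactant end of the path; C9-S7 is 2.26 Å long (bond order 0.43), C3-O8 is 1.89 Å long (0.47).

At 50% of that stretch the path is not yet at its end: the energy there lies 13.8 kcal/mol above the minimum at the product end of the path. The calculation gives a reaction energy of 7.5 kcal/mol in electronic energy between the minima at the two ends of the path at B3LYP-D3(BJ)/def2-SVP in the gas phase. A basis as small as def2-SVP describes oxidised sulfur poorly. With the geometries unchanged, a better level, ωB97M-V/def2-TZVP, gives this step a reaction energy of -1.9 kcal/mol. By experiment this kind of rearrangement runs downhill, even where a calculation makes it uphill: in solution, propargylic sulfenates as a rule turn wholly into the allenyl sulfoxides.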